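What changes in this molecule when its ring opens?

Look first at the groups on the reacting atoms in the drawing: `C[C@@H:4]1[CH:7]=[C:9](C2CC2)[O:3]1>>C/[CH:4]=[CH:7]/[C:9](C1CC1)=[O:3]`. As drawn, from left to right, this step is a four-electron ring opening of a 2H-oxete. C4 carries a methyl group and one hydrogen and is a stereocentre, C7 carries one hydrogen, and C9 carries a cyclopropyl group. In the reactant, these three carbons and O3 form a four-membered ring, with a double bond between C7 and C9. O3-C4 breaks. O3-C9 rises to a double bond, C9-C7 drops to a single bond, and C7-C4 rises to a double bond. The product is an open-chain ketone: C9 is the carbonyl carbon, bearing O3 and the cyclopropyl group. C7-C4 is drawn trans, with the methyl group and C9 on opposite sides. C4 is no longer a stereocentre.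

A solvent model enters by single points alone, on the geometries optimised in the gas phase; all barriers rest on electronic energies from B3LYP-D3(BJ)/def2-SVP; as its zero a barrier has the reactant at its lowest located minimum. For this step the calculation gives a barrier of 24.2 kcal/mol in the gas phase and of 22.3 kcal/mol in a conductor-like polarizable continuum model of acetonitrile; the shift with the change of medium is -1.9 kcal/mol. Across the 318 steps counted in this class, the same change of medium shifts the barrier by -1.7 kcal/mol in the median, and by -2.4 kcal/mol to -0.8 kcal/mol in eight of ten; this step belongs to those counted and lies within that span. When a further step of the class is taken up, the class's rule gives that step's barrier in the conductor-like model of acetonitrile as the one in the gas phase less 1.7 kcal/mol, in most cases within 0.9 kcal/mol (so far does the span reach from its median); the margin tells how well the one medium's barrier can stand in for the other's, nothing on the continuum model's accuracy; more than half of the median shift is margin here (0.9 kcal/mol of 1.7 kcal/mol): the direction carries to a further step, the size much less so. Taking this step as the case, 24.2 kcal/mol less 1.7 kcal/mol is 22.5 kcal/mol, beside 22.3 kcal/mol computed in the conductor-like model of acetonitrile; the gap, 0.2 kcal/mol, lies inside the margin; with nothing taken off the gap would be 1.9 kcal/mol.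

How often such an estimate holds was counted on some computed cases of the class; for further cases it may hold less often.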